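`C=[C:3]=[N+:2]([O-:8])[CH3:6]`

You have two bonds to settle here, C6-O8 and C6-N2, and you read them off this reaction: `C=[C:3]=[N+:2]([O-:8])[CH3:6]>>C=[C:3]=[N:2][O:8][CH3:6]`. What changes in this step is this: a carbon-oxygen bond forms and a carbon-nitrogen bond breaks; the class of this step holds steps that start from one molecule, taken from a public data set and computed anew, that share one pattern of such changes with it. The class takes in which changing bonds share an atom and leaves out all else in a structure; in size the members go up to 10 non-hydrogen atoms. What are you looking at in the reactant? It is a small open-chain molecule with five non-hydrogen atoms. A methylene end is double-bonded to C3, and C3 is double-bonded to N2, which gives you two cumulated double bonds that end at nitrogen. N2 has three neighbours: C3, the oxygen O8 and the methyl carbon C6. Now the formal charges. You find a plus on N2 and a minus on O8, and the molecule as a whole is neutral. What does O8 bear at the start? It has one single bond, to N2, and it carries the negative charge. Which atom holds the methyl group? That is N2, through C6-N2. In this step, C6-N2 breaks and C6-O8 forms, which hands the methyl group from nitrogen to oxygen. What is new in the product? O8 now bears C6 as well as N2, N2 bears just C3 and O8, and both formal charges are gone. Barriers from the minimum at the reactant end of the path, in electronic energy, in the gas phase, on geometries optimised at B3LYP-D3(BJ)/def2-SVP. This step's barrier reads 64.9 kcal/mol at B3LYP-D3(BJ)/def2-SVP and 64.5 kcal/mol at ωB97M-V/def2-TZVP, a move by -0.4 kcal/mol. Its class, 145 steps computed alike, has a median of +0.6 kcal/mol for that change, with eight of ten from -2.4 kcal/mol to +2.8 kcal/mol: this step lies inside that span. Here the allowance outweighs the class's median move, +0.6 kcal/mol; take the barrier at B3LYP-D3(BJ)/def2-SVP of a next step computed alike and add the median of its class; the barrier at ωB97M-V/def2-TZVP should lie within 3.0 kcal/mol of that: eight of ten or more of the counted steps lay inside. This step's own two misses: 0.4 kcal/mol with nothing added, 1.0 kcal/mol with the median added (65.5 kcal/mol against 64.5 kcal/mol); the second is within the allowance; for this one step adding the median widens the miss. This step is one of the 145 steps counted.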